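`O=[C:2]=[CH:9]Cl.CC(C)[CH:5]=[O:6]`

As drawn, the end carbon C9 of `O=[C:2]=[CH:9]Cl` carries one chlorine atom and one hydrogen atom and is doubly bonded to C2. C2 is the central carbon of this chloroketene; its only other partner is a doubly bonded oxygen, and it bears no substituent of its own. The second molecule, `CC(C)[CH:5]=[O:6]`, is isobutyraldehyde. Its carbonyl carbon C5 carries one hydrogen atom and an isopropyl group and is doubly bonded to the carbonyl oxygen O6. The chlorine thus stands directly on one reacting carbon, and the isopropyl group stands directly on another. The two methyl groups of the isopropyl group sit one carbon further out from C5.

Two bonds form in this reaction. C9-C5 forms between the end carbon of the chloroketene and the carbonyl carbon of the aldehyde, and C2-O6 forms between the central carbon and the aldehyde oxygen. In the same step, C9-C2 drops to a single bond and C5-O6 drops to a single bond. The product contains every atom of both starting molecules.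

That product is `CC(C)[C@H:5]1[C@@H:9](Cl)[C:2](=O)[O:6]1`. Its central feature is a four-membered ring of three carbons and one oxygen. Around this ring the atoms run C5, C9, C2, O6 and back to C5. C2 keeps its oxygen outside the ring as a carbonyl group and is also bonded to the ring oxygen O6, giving a cyclic ester. The chlorine stays on C9, beside the carbonyl carbon C2. The isopropyl group stays on C5, beside the ring oxygen O6. Each of these two ring carbons keeps its hydrogen atom, and both are stereocentres in the product as drawn.

This reaction's class has a card, which rests on 30 reactions of our own computing; each is, as drawn, a [2+2] cycloaddition of a ketene with a carbonyl compound to a beta-lactone, and has a path that joins its two ends; all of them pair a monosubstituted ketene with an aliphatic aldehyde, come from parent structures in which the group on the ketene's end carbon and the group on the aldehyde's carbonyl carbon are varied, and have 7 to 9 non-hydrogen atoms in all. At ωB97M-V/def2-TZVP//B3LYP-D3(BJ)/def2-SVP in the gas phase, all energies are electronic; a barrier counts from the separated molecules. The card's barriers have a median of 18.2 kcal/mol; eight of ten lie between 11.7 kcal/mol and 23.1 kcal/mol. With each member left out in turn, the median of the others misses its barrier by 3.0 kcal/mol on the mean and comes within two kcal/mol for 50% of them. The card's estimate for this reaction, made without it, comes to 18.3 kcal/mol. Its calculated barrier is 17.0 kcal/mol. That lies inside the span of the card's middle eight tenths. The estimate is 1.3 kcal/mol too high; this miss is smaller than the card's mean error, 3.0 kcal/mol. At the saddle point, for C9-C5 eight of ten of the card's reactions have 2.32 Å to 2.46 Å, the card estimates 2.40 Å, and the calculation gives 2.32 Å; for C2-O6 eight of ten of the card's reactions have 1.59 Å to 1.80 Å, the card estimates 1.73 Å, and the calculation gives 1.81 Å. The saddle point is early, judged by how far the bond changes have come.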